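Start with what sits on the reacting atoms in `C=[C:1](C)[C:9](C)(O)[N:2]=[C:7]=O>>C=[C:1](C)[C:7](=O)/[N:2]=[C:9](/C)O`: one carbon in the middle of the molecule carries a hydroxyl group, a methyl group, an isopropenyl group and a nitrogen, and that nitrogen belongs to an isocyanate group. In this step, as in every member of its class, a carbon-carbon bond forms, a carbon-carbon bond breaks, a carbon-nitrogen single bond becomes a double bond and a carbon-nitrogen double bond becomes a single bond; the members are steps that start from one molecule, all from two public data sets and recomputed here. Membership goes by the changing bonds and by which of them share an atom, not by what else the molecule bears; the largest member has 10 non-hydrogen atoms.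

The reactant is an open chain with no ring in it, and the carbon with the four groups is C9. C1 is the middle carbon of the isopropenyl group: it bears a methylene end through a double bond, a methyl group, and its link to C9. N2 carries no hydrogen and has two neighbours, C9 through a single bond and C7 through a double bond. C7 is the central carbon of the isocyanate group, with a double bond to N2 on one side and a double bond to its oxygen on the other.

In this step the C9-C1 bond breaks and a new C1-C7 bond forms. N2-C7 drops to a single bond, and C9-N2 rises to a double bond. At the saddle point the reacting atoms C1, C9, N2 and C7 form a ring of four atoms. The product is an isomer of the reactant and again an open chain: C7 is now a carbonyl carbon bearing the isopropenyl group, and C9 bears a double bond to N2 beside its methyl and hydroxyl groups.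

Measured from the minimum at the reactant end of the path, the two barriers share one level, B3LYP-D3(BJ)/def2-SVP, which also gave geometries and harmonic frequencies; the gas counts as ideal, 1 atm, 298.15 K; in this class one molecule passes through the saddle point. From electronic to Gibbs free energy a barrier adds three changes: zero-point energy, thermal enthalpy, and entropy times minus the temperature. -0.5 kcal/mol: that is the correction of this step, whose barrier is 64.7 kcal/mol in electronic energy and 64.2 kcal/mol in free energy. Four in five of 139 counted steps of the class show a correction from -4.0 kcal/mol to -0.6 kcal/mol, median -2.2 kcal/mol; this step's correction lies over that range. An estimate for a further step of the class: its electronic barrier with 2.2 kcal/mol taken off, give or take 1.8 kcal/mol; at least four counted steps in five bear that out. Here: 64.7 kcal/mol less 2.2 kcal/mol leaves 62.5 kcal/mol, against 64.2 kcal/mol computed: 1.7 kcal/mol apart, inside the margin; the margin is the longer of that range's two sides from the median, so a step beyond the end nearer the median can still lie inside it.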